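The forecaster reasoned that the methoxy group should make one of the two molecules rich in electrons and that the ester and trifluoromethyl groups should make the other a strong acceptor. The step as drawn is `CO[C:2]([CH:3]=[CH2:6])=[CH2:7].CCOC(=O)[C:5]#[C:1]C(F)(F)F>>CCOC(=O)[C:5]1=[C:1](C(F)(F)F)[CH2:6][CH:3]=[C:2](OC)[CH2:7]1`. The step drawn here, read from left to right, is a Diels-Alder reaction with an alkyne as the dienophile. Turning an acyl group about its bond to the alkyne carbon can give more than one saddle point, and only one of them is given here, so its barrier is not shown to be the lowest; in a check of twelve reactions of ester and ketone alkynes (b3lyp-d3bj with def2-svp, three starts each, one group turned) two or three were found, the next about as high as the lowest on ten.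

Which atoms meet? Partner A is `[CH2:6]=[CH:3][C:2](=[CH2:7])OC`, which bears C2, C3, C6 and C7, and partner B is `CCOC(=O)[C:5]#[C:1]C(F)(F)F`, which bears C1 and C5. C6 becomes bonded to C1 and C7 to C5, so a six-membered ring closes. C3-C2 rises to a double bond, C6-C3 and C2-C7 drop to single bonds, and C1-C5 drops from a triple to a double bond.

What should the two new bonds look like at the transition state? The forecaster reasoned that the methoxy group on C2 would push the largest share of its donor character onto C7. It judged C6 to be the weaker donor end, and it thought the trifluoromethyl group on C1 would hold that end of the approach back. The forecaster concluded that C7-C5 should be the more developed bond and that C6-C1 should trail it.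

How high should the climb be? The forecaster reasoned that an alkyne would react less willingly than an alkene because its linear geometry would have to bend toward the ring. It argued that the match between a methoxy diene and a doubly activated alkyne should still bring the barrier well below that of unactivated molecules.

Where on the path should the transition state stand? The forecaster pictured a triple bond that had only begun to bend and a diene that had only partly lost its conjugation. It concluded that the transition state should sit midway between reactants and product.

What does the calculation make of the path? The path runs in one stage.

What do the two forming bonds measure? The optimised structure has a C6-C1 distance of 2.20 Å at the transition state. The forecast of 2.35 Å for C6-C1 is 0.15 Å longer than the calculated value and counts as a hit. For the other forming bond, the same saddle point shows a C7-C5 distance of 2.40 Å. The forecast of 2.20 Å for C7-C5 is 0.20 Å shorter than the calculated value. The closed ring carries a C6-C1 distance of 1.51 Å at the product end of the path and a C7-C5 distance of 1.51 Å.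

Now the height of the climb. The level is ωB97M-V/def2-TZVP//B3LYP-D3(BJ)/def2-SVP in the gas phase, the energies are given in electronic energy and a barrier is counted from the separated molecules, unless something else is named. On the geometries optimised at B3LYP-D3(BJ)/def2-SVP, the saddle point's and those of the minima on both sides, the barrier in electronic energy above the separated molecules in the gas phase comes to 7.4 kcal/mol at B3LYP-D3(BJ)/def2-SVP, 11.8 kcal/mol at M06-2X/6-311+G(d,p), 9.0 kcal/mol at PBE0-D3(BJ)/def2-TZVP, 15.5 kcal/mol at ωB97X-D/def2-TZVP and 14.1 kcal/mol at ωB97M-V/def2-TZVP. The blind forecast of 17.0 kcal/mol for the barrier in electronic energy above the separated molecules at ωB97M-V/def2-TZVP//B3LYP-D3(BJ)/def2-SVP in the gas phase lies 2.9 kcal/mol over the calculated value. Beyond the saddle point comes a reaction energy of -72.8 kcal/mol between the separate, relaxed molecules of the two sides, in electronic energy at ωB97M-V/def2-TZVP//B3LYP-D3(BJ)/def2-SVP in the gas phase.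

What does it cost to bring the two molecules into the shape of the saddle point? The electronic distortion energy of partner B at B3LYP-D3(BJ)/def2-SVP in the gas phase, 12.3 kcal/mol, is smaller than that of partner A, 14.6 kcal/mol. Against this cost stands an electronic interaction energy of -19.6 kcal/mol between the two distorted partners at the transition state at B3LYP-D3(BJ)/def2-SVP in the gas phase.

Which pair of frontier orbitals lies closer in energy? The gap from the HOMO of partner B to the LUMO of partner A at B3LYP-D3(BJ)/def2-SVP, 7.6 eV, is larger than the gap from the HOMO of partner A to the LUMO of partner B at B3LYP-D3(BJ)/def2-SVP, 4.0 eV.

Does charge pass between the two molecules? Bond orders are Wiberg bond orders in the IAO basis and charges are IAO charges, at B3LYP-D3(BJ)/def2-SVP. Partner A has given up 0.20 e of charge at the transition state, and partner B has taken up 0.20 e of charge at the transition state.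

How far along the path does the saddle point stand? The two forming bonds appear as C6-C1 with a bond order of 0.32 at the transition state and C7-C5 with a bond order of 0.23. The chain of the diene carries C3-C2 with a bond order of 1.25, C6-C3 with a bond order of 1.57 and C2-C7 with a bond order of 1.50. The link between the alkyne carbons appears as C1-C5 with a bond order of 2.40. C6-C1 stands at 31% of its change in bond order, and C7-C5 stands at 23% of its change in bond order. The forecast that C7-C5 would be the more developed bond does not hold: C6-C1 leads at this saddle point. On average the two forming bonds stand at 27% of their change in bond order. The blind forecast that the transition state would be central does not hold: this is an early transition state.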